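What can be read off the drawing before any number is asked for? The reactant `C[C:4]1(C)C[N:5]1[CH:6](O)[OH:3]` holds a three-membered ring of two carbons and N5. The ring carbon C4 carries two methyl groups. N5 carries, outside the ring, the carbon C6, and C6 bears two hydroxyl groups, one of them with the oxygen O3. The product `C[C:4](C)(C/[N:5]=[CH:6]\O)[OH:3]` is an open chain in which that hydroxyl group sits on C4.

Which bonds have to change between the two drawings? C4-N5 breaks, and with it the ring opens. C6-O3 breaks. C4-O3 forms. C6-N5 rises to a double bond. The four reacting atoms C4, N5, C6 and O3 form a ring of four atoms at the saddle point, and the product side is one molecule.

What would one expect from the structures alone? The forecaster reasoned that a four-centred arrangement should be costly. It thought that opening the small ring would give a driving force, and that the two methyl groups would steady positive charge building on C4. The forecaster concluded that the ring bond should be the more advanced of the two breaking bonds and should be long at the saddle point. The bond from C6 to O3 was expected to be stretched only moderately, because the forecaster thought that nitrogen could help it break only once freed from the ring. The forecaster judged that these aids would bring the barrier down from what a four-centred shape would otherwise cost.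

What has to be known next is the geometry. The calculation gives, for the saddle point, C4-N5 at 2.33 Å and C6-O3 at 1.49 Å and C4-O3 at 2.21 Å at the transition state. On the ring bond: the forecast of 2.15 Å for C4-N5 came out 0.18 Å too short. On the bond between C6 and the hydroxyl oxygen: the forecast of 1.75 Å for C6-O3 came out 0.26 Å too long.

Do lengths alone say how far a bond has changed? For that a second yardstick is needed, and its meaning has to be fixed: by bond order is meant the Wiberg bond order in the IAO basis, by charge the IAO charge, at B3LYP-D3(BJ)/def2-SVP on the data set's geometries. By this yardstick C4-N5 stands at 72% of its change in bond order at the transition state, and C6-O3 stands at 18% of its change in bond order. For the new bond, C4-O3 stands at 26% of its change in bond order. On the two breaking bonds: the blind forecast that C4-N5 would be further along than C6-O3 at the transition state holds: at the transition state, C6-O3 is less advanced than C4-N5. What of the bond between C6 and N5? The calculation gives a C6-N5 bond order of 1.28 at the transition state. Where does the charge sit in this picture? The calculation gives C4 with a charge of 0.27 e and N5 with a charge of -0.53 e. As to the position of the saddle point between the two sides, the three forming and breaking bonds have made 39% of their change in bond order on average, and the transition state is early.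

Only now the question of height, and before it the convention: energies are given in electronic energy at B3LYP-D3/TZVP in the gas phase, unless something else is named, and a barrier is counted from the reactant as the data set optimised it on its own. The energies are the RGD1 data set's own, at B3LYP-D3/TZVP; the set assigned the saddle point to this reaction with a trained classifier and reports no path followed from it at a DFT level; bond orders and charges are ours, at B3LYP-D3(BJ)/def2-SVP on the data set's geometries. The data set lists this step in the opposite direction: the side told here as the reactant is the one that it lists as the product, and the barrier told here is counted from the data set's own energies of the saddle point and of that side. How high is the climb? The calculation gives a 51.0 kcal/mol barrier in electronic energy at B3LYP-D3/TZVP in the gas phase (above the reactant as the data set optimised it on its own). On that height: the blind forecast of 34.0 kcal/mol for the barrier in electronic energy at B3LYP-D3/TZVP in the gas phase (above the reactant as the data set optimised it on its own) came out 17.0 kcal/mol too low. How do the two sides compare? The calculation gives a -17.2 kcal/mol reaction energy in electronic energy at B3LYP-D3/TZVP in the gas phase (between the molecules of the two sides, each as the data set optimised it on its own). And the way back? For it the calculation gives a 68.3 kcal/mol reverse barrier in electronic energy at B3LYP-D3/TZVP in the gas phase (above the product as the data set optimised it on its own).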